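`CC1=NN(c2ccccc2)C(=O)/[C:4]1=[C:5](\c1c(C)n(C)n(-c2ccccc2)c1=O)[N:2]1[CH2:1][CH2:3][CH2:6][CH2:8][CH2:7]1`

Start with the rings and how they are joined. You have a pyrazolone ring whose carbon C4 carries a double bond out to C5. C5 holds a second pyrazolone ring through a single bond, and it also holds a piperidine ring through that ring's nitrogen, N2. Each pyrazolone ring bears a phenyl group on a ring nitrogen and a methyl group on a ring carbon, and the second ring has another methyl group on its other nitrogen. Here is the drawing.

`CC1=NN(c2ccccc2)C(=O)/[C:4]1=[C:5](\c1c(C)n(C)n(-c2ccccc2)c1=O)[N:2]1[CH2:1][CH2:3][CH2:6][CH2:8][CH2:7]1`

Which part moves? What happens here is a piperidine ring moving out of its chair. Its atoms run C1-C3-C6-C8-C7-N2, and the bond N2-C1 closes the loop. Behind both geometries and energies stands OrbMol v2, a neural network potential.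

The forecaster took this saturated ring amine and began from the usual cost of leaving a chair, as in cyclohexane, where the passage eclipses several ring bonds and the twist-boat beyond it keeps some of that torsional strain. N2, the forecaster reasoned, was no ordinary pyramidal amine, for its lone pair was pulled into the push-pull alkene C5-C4, whose far end carried the carbonyl of the pyrazolone ring. That left N2 almost flat and made the ring resemble an amide-type piperidine, with softer torsions around N2 and no axial or equatorial lone-pair preference to lose, which promised to trim both the barrier and the penalty of the twist-boat a little. The forecaster then looked at the crowding beside the ring, where C1 and C7 pressed against the second pyrazolone on C5 and the substituents on C4. A twist form could splay C1 and C7 differently and relieve part of that clash, trimming the end-point energy further. C3, C6 and C8 carried no substituents to add axial penalties. The forecaster therefore settled on a barrier a little below that of cyclohexane and a twist-boat clearly above the chair, with only modest extra relief from the surroundings.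

What did the calculation find? The two minima are a chair and a boat-like form. Gas-phase electronic energy is meant, counted from the starting minimum. The path climbs to a saddle point 8.9 kcal/mol above the start. The path was followed from one initial conformer. For the barrier the forecast stood at 9.5 kcal/mol, 0.6 kcal/mol too high. How far up does the path end? The second minimum sits 4.5 kcal/mol above the first. The guess for end minus start, 4.0 kcal/mol, turned out 0.5 kcal/mol too low. That leaves a barrier of 4.4 kcal/mol for the way back. The potential was fitted to ωB97M-V in def2-TZVPD. What does the ring do on the way? The total pucker of the ring reads 0.57 Å in the transition state, against 0.55 Å in the chair and 0.76 Å in the boat-like form. And the atoms around N2? The tilt about C5-N2, counted from flat, measures about 20° at the transition state. This is the first leg of a ring inversion; the way on to the other chair was not computed.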